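The bonds to be broken in `CO[C:2]1=[CH:3][C@@H:8]2[C:9](=O)[O:4][C@H:10]1[C:1](C)=[CH:7]2>>CO[c:2]1[cH:3][cH:8][cH:7][c:1](C)[cH:10]1.O=[C:9]=[O:4]` are two, C8-C9 and C10-O4, and as drawn none forms. As drawn, from left to right, this step is a retro-Diels-Alder loss of carbon dioxide from the bicyclic adduct of a 2-pyrone and an alkyne.

In the reactant, C8 and C10 are the two bridgeheads, and three bridges of two atoms each join them. One bridge is C3 and C2, joined by a double bond. Another is C7 and C1, likewise joined by a double bond. The remaining bridge is the lactone unit, with the carbonyl carbon C9 attached to C8 and the ring oxygen O4 attached to C10. The two carbon bridges and the two bridgeheads make up a six-membered carbocycle: C8, C3, C2, C10, C1 and C7.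

A methoxy group stands on C2 and a methyl group on C1, and both of these carbons are bonded to C10, the carbon that carries O4. C10 itself bears one hydrogen. C8, the carbon that carries C9, also bears one hydrogen, and its ring neighbours C3 and C7 bear one hydrogen each. C8 and C10 are the stereocentres of the reactant as drawn, and the products hold none. Every species is drawn neutral, and no other reagent takes part.

Breaking C8-C9 and C10-O4 splits the one molecule into two. C9 leaves with O4 and its carbonyl oxygen as carbon dioxide, and O4-C9 rises to a double bond. The six carbons of the carbocycle stay in place as the ring of the benzene `CO[c:2]1[cH:3][cH:8][cH:7][c:1](C)[cH:10]1`, with the methoxy group still on C2, the methyl group still on C1, and C10 between them. C3-C2 and C7-C1 are drawn double in the reactant, and C8-C3, C8-C7, C2-C10 and C10-C1 are drawn single; in the product each of them is a ring bond of the benzene. How far have C8-C9 and C10-O4 each gone at the saddle point of this step?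

Counted from the minimum at the reactant end of the path, the energies are electronic, at B3LYP-D3(BJ)/def2-SVP in the gas phase; how far a bond has come is measured by the share made of its change in Wiberg bond order from end to end of the path. 17.2 kcal/mol is the barrier, -50.3 kcal/mol the reaction energy. The saddle point has C8-C9 at 1.74 Å (bond order 0.66) and C10-O4 at 1.95 Å (bond order 0.44). At the saddle point the two breaking bonds have come 39% of their way on the mean; its class, 372 steps computed alike, has a median of 39%, with eight of ten from 36% to 41%: this step lies inside that span. These steps split at their median reaction energy, -53.4 kcal/mol: the more downhill half has its saddle points at a median of 39%, the other half at 39%: within a point of each other: in this class the two halves do not part; this step is of the less downhill half. Three classes, computed alike and ordered by their median reaction energies, each with that median and, behind it, the median of how far the bonds have come at its saddle points: this step's class, 372 steps: -53.4 kcal/mol, 39%; a retro-Diels-Alder loss of carbon dioxide from the bicyclic adduct of a 2-pyrone and an alkene, 246 steps: -9.5 kcal/mol, 54%; a loss of carbon dioxide from a 4-alkylidene beta-lactone to an allene, 60 steps: -3.3 kcal/mol, 61%. Over the steps of this step's class the bond in C8-C9's place is the further along at the saddle point in 0 of every 100, the one in C10-O4's place in 83; in 17 the two are level or no call can be made; in this step C10-O4 is the further along. Within 3 points of the median of this step's class: there lie eight of ten or more of its steps, and so much a next step of the class has to allow for.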